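What do the structures of the step `COC(=O)[c:7]1[n:6][n:1][cH:4][n:3][n:9]1.CCOC(=O)[C:11]#[CH:8]>>CCOC(=O)[C:11]1=[CH:8][C@@H:4]2[N:1]=[N:6][C@@:7]1(C(=O)OC)[N:9]=[N:3]2` show at the reacting atoms, and which bonds are new or altered on the product side? In the ring of `COC(=O)[c:7]1[n:6][n:1][cH:4][n:3][n:9]1`, C7 bears a methyl ester group and C4 bears a hydrogen atom. In `[CH:8]#[C:11]C(=O)OCC`, C11 bears an ethyl ester group and C8 bears a hydrogen atom. The step drawn here, read from left to right, is a Diels-Alder reaction of an azine with an alkyne.

The azine is a six-membered ring of four nitrogen atoms and two carbon atoms, with two nitrogen atoms in each link between the carbons. The alkyne has its triple bond at the end of the chain. The product `CCOC(=O)[C:11]1=[CH:8][C@H:4]2[N:3]=[N:9][C@:7]1(C(=O)OC)[N:6]=[N:1]2` is one bicyclic molecule that holds every atom of both reactants. Two bonds are new: C7-C11 ties the carbon with the methyl ester group to the carbon with the ethyl ester group, and C4-C8 ties the two carbons that bear hydrogen. No bond is gone outright. Four ring bonds are drawn single in the product: C7-N9, C7-N6, N3-C4 and N1-C4. N9-N3 and N6-N1 are drawn there as double bonds. C11-C8, triple in the alkyne, is a double bond in the product. C7 and C4 are the bridgeheads, and three bridges of two atoms each link them: N6 and N1, N9 and N3, C11 and C8. Both bridgeheads are drawn with a defined configuration.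

Both levels are run on one set of geometries, from B3LYP-D3(BJ)/def2-SVP; reaction energies are differences between the separate, relaxed molecules of the two sides; electronic energies in the gas phase are used throughout. From B3LYP/def2-SVP to B3LYP-D3(BJ)/def2-SVP this step's reaction energy goes from -39.4 kcal/mol to -49.1 kcal/mol: a shift of -9.7 kcal/mol. Within the class, over 182 counted steps, the same change of level shifts the reaction energy by -8.8 kcal/mol in the median, by -11.0 kcal/mol to -6.9 kcal/mol in eight of ten; this step, one of those counted, lies inside that span. For a further step in this class, its reaction energy at B3LYP/def2-SVP less 8.8 kcal/mol stands for the one at B3LYP-D3(BJ)/def2-SVP, allowing 2.2 kcal/mol (how far that span reaches from its median); the margin tells how well the one level can stand in for the other in this class, not how accurate either is. On this step: -39.4 kcal/mol less 8.8 kcal/mol gives -48.2 kcal/mol, against -49.1 kcal/mol at B3LYP-D3(BJ)/def2-SVP, 0.9 kcal/mol away, inside the margin; without the median shift the two values lie 9.7 kcal/mol apart.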